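Start at the reactant end of the path, with two molecules in hand. One is the nitrone `CC1=[N+]([O-])CCC1`, a five-membered ring made of one nitrogen and four carbons. The other is the thiocarbonyl compound `CC(C)=S`, a small molecule with a carbon-sulfur double bond and two methyl groups. With labels on the reacting atoms, the step is drawn as `C[C:2]1=[N+:5]([O-:6])CCC1.C[C:8](C)=[S:7]>>C[C@:2]12CCC[N:5]1[O:6][C:8](C)(C)[S:7]2`. The step drawn here, read from left to right, is a 1,3-dipolar cycloaddition of a nitrone to a thiocarbonyl group.

Now read the drawing. In the nitrone, C2 carries a methyl group and is double-bonded to N5. N5 has a formal plus charge, and O6 on it has a formal minus charge. In the partner, C8 carries both methyl groups and is double-bonded to the sulfur S7. The product `CC1(C)ON2CCC[C@]2(C)S1` has two five-membered rings that share one bond.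

Comparing the two sides, two new bonds are needed. C2-S7 forms between the ring carbon and sulfur, and O6-C8 forms between the oxygen and the thiocarbonyl carbon. C2-N5 drops to a single bond. S7-C8 drops to a single bond as well. The formal charges on N5 and O6 are gone from the product, and the methyl groups and the three ring methylene groups stay as drawn.

The drawing leaves open what this step costs and where along the way the top of the climb sits. Those are matters for the calculation. The setting, unless another is named: electronic energy, B3LYP-D3(BJ)/def2-SVP, the gas phase, with a barrier measured from the complex of the two partners. Bond orders are Wiberg bond orders in the IAO basis.

Take the atom pairs C2 and S7, and O6 and C8. 1% of the way along the stretch of the path in which the bonds change, the electronic energy at B3LYP-D3(BJ)/def2-SVP in the gas phase lies 0.9 kcal/mol above the complex of the two partners; C2-S7 measures 3.00 Å (bond order 0.04), O6-C8 measures 2.60 Å (0.08).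

How high is the climb from the complex? The climb comes out as a 6.1 kcal/mol barrier above the complex of the two partners, in electronic energy at B3LYP-D3(BJ)/def2-SVP in the gas phase. Beside it stands a 6.9 kcal/mol barrier above the complex of the two partners, in electronic energy at ωB97M-V/def2-TZVP//B3LYP-D3(BJ)/def2-SVP in the gas phase.

Where does the transition state lie? The transition state lies at 55% of the stretch of the path in which the bonds change.

What do C2-S7 and O6-C8 look like close to that point? 51% of the way along the stretch of the path in which the bonds change, the electronic energy at B3LYP-D3(BJ)/def2-SVP in the gas phase lies 6.0 kcal/mol above the complex of the two partners; C2-S7 measures 2.56 Å (bond order 0.28), O6-C8 measures 1.97 Å (0.41).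

What kind of transition state is this, early or late? Judged by how far the bond changes have come at the transition state, 43% on average (under 40% early, over 60% late), the transition state is central; the per cent of the stretch says where it lies on the way, which is another measure. The path has a single stage.

Back to C2-S7 and O6-C8, now where the stretch closes. 100% of the way along the stretch of the path in which the bonds change, the electronic energy at B3LYP-D3(BJ)/def2-SVP in the gas phase lies 6.8 kcal/mol below the complex of the two partners; C2-S7 measures 2.00 Å (bond order 0.83), O6-C8 measures 1.48 Å (0.88). From the point at 100% of that stretch the energy has 2.0 kcal/mol yet to fall to the minimum at the product end of the path. The step shows a -8.8 kcal/mol reaction energy between the minima at the two ends of the path, in electronic energy at B3LYP-D3(BJ)/def2-SVP in the gas phase.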